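`O=[C:8]=[C:6](Cl)Cl.CN(C)C(=O)[C:3]#[CH:7]`

Two bonds have to be made, C6-C7 and C8-C3, and none has to break outright in `O=[C:8]=[C:6](Cl)Cl.CN(C)C(=O)[C:3]#[CH:7]>>CN(C)C(=O)[C:3]1=[CH:7][C:6](Cl)(Cl)[C:8]1=O`. C6-C8 drops to a single bond, and C3-C7, a triple bond on the left, stands as a double bond in the ring on the right. As drawn, from left to right, this step is a [2+2] cycloaddition of a ketene with an alkyne to a cyclobutenone. Partner A is `O=[C:8]=[C:6](Cl)Cl`, which bears C6 and C8, and partner B is `[CH:7]#[C:3]C(=O)N(C)C`, which bears C3 and C7. C6 carries two chlorine atoms and C8 the oxygen atom; C3 carries the dimethylamide group and C7 a hydrogen.

What has to be known before any talk of energy? Do the two new bonds grow evenly? Which partner gives up electrons?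

Start with the lengths. The optimised saddle point has 2.77 Å for C6-C7 and 1.76 Å for C8-C3 at the transition state. A length says where the atoms are; how far a bond has come needs a further measure, and the charges are IAO charges and the bond orders are of Wiberg's kind, in the IAO basis, at B3LYP-D3(BJ)/def2-SVP. At the transition state, C8-C3 is further along than C6-C7. In figures, C8-C3 has covered 51% of the way to its product bond order at the transition state, and C6-C7 has covered 14% of the way to its product bond order. Where on the path does this point lie? The two forming bonds have made 33% of their change in bond order on average, and this is an early transition state. Which bond carries the motion across the saddle? The calculation finds a single imaginary frequency of 232i cm-1, and of the stretching of the two forming bonds in the imaginary mode, C8-C3 makes up 98%.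

Now the electrons: which way do they go? Partner B has given up 0.23 e of charge at the transition state.

For what comes next, here the level is ωB97M-V/def2-TZVP//B3LYP-D3(BJ)/def2-SVP in the gas phase, energies are told in free energy (low modes after Grimme, 1 M) and a barrier is measured from the separated molecules, save where something else is named. The frontier orbitals deserve a check: the gap from the HOMO of partner B to the LUMO of partner A at B3LYP-D3(BJ)/def2-SVP, 4.2 eV, is smaller than the gap from the HOMO of partner A to the LUMO of partner B at B3LYP-D3(BJ)/def2-SVP, 5.6 eV. What does it cost to bend each partner into shape? The electronic distortion energy of partner B at B3LYP-D3(BJ)/def2-SVP in the gas phase, 5.9 kcal/mol, is smaller than that of partner A, 27.1 kcal/mol. Against that cost stands an electronic interaction energy of -19.4 kcal/mol between the two distorted partners at the transition state at B3LYP-D3(BJ)/def2-SVP in the gas phase.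

How high is the climb, then? The calculation gives a barrier of 32.1 kcal/mol above the separated molecules, in free energy (low modes after Grimme, 1 M) at ωB97M-V/def2-TZVP//B3LYP-D3(BJ)/def2-SVP in the gas phase. And where does the step end? Computed, it closes with a -39.5 kcal/mol reaction energy between the separate, relaxed molecules of the two sides, in free energy (low modes after Grimme, 1 M) at ωB97M-V/def2-TZVP//B3LYP-D3(BJ)/def2-SVP in the gas phase.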